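`CCC[C@@:8]1(CC)[CH2:2][C:3](=O)[O:5]1`

Start at C8, the busiest ring carbon here: it carries a propyl group and an ethyl group, and its other two bonds go to the ring oxygen O5 and to the ring methylene C2. C2 holds two hydrogens and has nothing else outside the ring. Next to it stands C3, the carbonyl carbon of the lactone, which closes the ring through O5. The reaction as drawn is `CCC[C@@:8]1(CC)[CH2:2][C:3](=O)[O:5]1>>CCC[C:8](CC)=[CH2:2].O=[C:3]=[O:5]`. Counting round the ring gives C8, C2, C3 and O5, four atoms in all. C8 is a stereocentre in the reactant, with four different substituents. On the product side that stereocentre is gone, and C8 is an alkene carbon holding the two alkyl chains.

Which bonds have to change? Go round the ring again. C2-C3 and C8-O5 share no atom, and these two bonds break. That splits the ring into two fragments. In the first, C2-C8 rises to a double bond, which gives the alkene with its methylene end at C2. In the second, O5-C3 rises to a double bond, which gives carbon dioxide, with the carbonyl oxygen of the lactone as its other oxygen. Every atom pair joined in the products was already joined in the reactant, and no new connection appears anywhere. The propyl and ethyl chains come along unchanged. One molecule goes in, two come out, and no atom bears a formal charge on either side.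

How high is the climb for all this?

No structure was relaxed in a solvent: each number there rests on single points at the gas-phase geometries and is set against the gas phase; energies are electronic, at B3LYP-D3(BJ)/def2-SVP, the barrier counted from the minimum at the reactant end of the path; 0.5 kcal/mol or less counts as about the same. The calculation gives this step a barrier of 32.6 kcal/mol in the gas phase. On the product side O5 is bonded to C3 alone. For acetonitrile, the conductor-like model lowers the barrier by 4.2 kcal/mol; SMD lowers it by 3.7 kcal/mol. For toluene, the conductor-like model lowers the barrier by 2.1 kcal/mol; SMD lowers it by 1.6 kcal/mol. Of the two solvents in the conductor-like model, acetonitrile gives the lower barrier, by 2.1 kcal/mol. C3 keeps its carbonyl oxygen on both sides of the arrow. Charges are IAO charges. The labelled atoms are the ring methylene C2, the carbonyl carbon C3, the ring oxygen O5 and the ring carbon C8 with its two alkyl chains; at them C2-C3 and C8-O5 break, and C2-C8 and O5-C3 each rise to a double bond. Signs aside, the labelled atoms bear 0.28 e more charge at the transition state than at the reactant end of the path. Of every 100 steps computed alike whose labelled atoms bear over 0.10 e more charge, signs aside, at the transition state, acetonitrile in the conductor-like model lowers the barrier in 64, leaves it about the same in 20 and raises it in 16: this step is one of the 64 with the lower barrier; in SMD acetonitrile lowers this step's barrier.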